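The forecaster thought of an exchange of two groups across neighbouring carbons on seeing the reaction `C[O:2][CH2:8][C@@:9](C)(O)[CH2:3]O>>C[O:2][C@@:9](C)(O)[CH2:8][CH2:3]O`. In the reactant the methoxy oxygen O2 is bonded to C8, and the hydroxymethyl carbon C3 is bonded to C9, which also carries a methyl group and a hydroxyl group. In the product O2 is bonded to C9 and C3 is bonded to C8, so C8-O2 and C9-C3 break while C8-C3 and C9-O2 form. C8 and C9 stay bonded to each other on both sides of the arrow. The methyl group and the hydroxyl group on C9 stay where they are, the hydroxyl group on C3 travels with C3, and the methyl group on O2 travels with O2. No hydrogen moves from one heavy atom to another.

The forecaster reasoned that both groups would bridge the two carbons at once. The forecaster pictured a ring of four atoms with poor overlap. The forecaster argued that a neutral saturated skeleton would offer neither an ionic nor a radical shortcut. The forecaster concluded that the two migrations would have to happen in step. A lone pair on O2 should ease the bridging of that atom. The forecaster thought that the hydroxyl group on C9 could donate into any positive charge building there as C3 departs. The methyl group on C9 would add further stabilisation. C3 was thought to bridge poorly, and its hydroxyl group would have no direct stabilising role. The forecaster concluded that the oxygen lone pair and the hydroxyl group on C9 would keep the barrier from going higher still. The forecaster judged reactant and product to be of similar kind and expected a transition state near the middle of the path. The forecaster reasoned that C8-O2 would be stretched as a short and polar bond. The forecaster assumed that C8-C3 would still be somewhat longer at the transition state as a longer and less polar bond.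

How high does this exchange climb? Energies are given in electronic energy at B3LYP-D3(BJ)/def2-SVP in the gas phase, unless something else is named, and a barrier is counted from the minimum at the reactant end of the path. The rearrangement comes with a reaction energy in electronic energy between the minima at the two ends of the path at B3LYP-D3(BJ)/def2-SVP in the gas phase that comes to -6.9 kcal/mol. For the passage over the saddle point, the calculation gives a barrier of 88.8 kcal/mol in electronic energy above the minimum at the reactant end of the path at B3LYP-D3(BJ)/def2-SVP in the gas phase. The blind forecast of 60.0 kcal/mol for the barrier in electronic energy above the minimum at the reactant end of the path at B3LYP-D3(BJ)/def2-SVP in the gas phase lies 28.8 kcal/mol under the calculated value.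

Next comes the geometry of the four reacting atoms. The bond that O2 leaves appears as C8-O2 measuring 1.40 Å at the reactant end of the path and C8-O2 measuring 2.08 Å at the transition state. The forecast of 1.98 Å for C8-O2 is 0.10 Å shorter than the calculated value and counts as a hit. The new carbon-carbon bond appears in the optimised structures as C8-C3 measuring 1.53 Å at the product end of the path and C8-C3 measuring 2.07 Å at the transition state. The forecast of 2.15 Å for C8-C3 is 0.08 Å longer than the calculated value and counts as a hit. The bond that C3 leaves is present as C9-C3 measuring 1.53 Å at the reactant end of the path and C9-C3 measuring 2.23 Å at the transition state. The bond that O2 makes to C9 is present as C9-O2 measuring 1.42 Å at the product end of the path and C9-O2 measuring 2.37 Å at the transition state.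

How far have the four bonds come at the saddle point? By bond order is meant the Wiberg bond order in the IAO basis, by charge the IAO charge. For the two breaking bonds, the bond order of C9-C3 at the transition state, 0.27, and that of C8-O2, 0.25, are about the same. Of the two new bonds, the bond order of C8-C3 at the transition state, 0.40, is larger than that of C9-O2, 0.11. The migrating oxygen shows O2 with a charge of -0.39 e at the reactant end of the path and O2 with a charge of -0.65 e at the transition state. The migrating carbon shows C3 with a charge of -0.05 e at the reactant end of the path and C3 with a charge of -0.10 e at the transition state. C9-C3 stands at 73% of its change in bond order, and C8-O2 stands at 76% of its change in bond order. C8-C3 stands at 40% of its change in bond order, while C9-O2 stands at 8% of its change in bond order. Along the path C8-O2 changes before C9-O2, and along the path the bonds change in one stage. The calculation also assigns a synchronicity of 0.66 at the transition state. On average the four forming and breaking bonds stand at 49% of their change in bond order at the transition state. The blind forecast that the transition state would be central holds: the saddle point is central.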